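`O=[N+]([O-])/[CH:8]=[CH:7]/[CH:1]=[CH2:5].COC(=O)[CH:6]=[CH2:9]`

Two new bonds are needed: C5-C9 forms at one end of the diene, and C8-C6 forms at the other. No bond breaks outright. C1-C7 rises to a double bond. C5-C1 drops to a single bond, C7-C8 drops to a single bond, and C9-C6 drops to a single bond. The atoms C5, C1, C7, C8, C6 and C9 end up in a six-membered ring.

What differs between the two reactions? One group. The diene `[CH2:5]=[CH:1]/[CH:7]=[CH:8]/[N+](=O)[O-]` carries a nitro group on C8, and the diene `[CH2:5]=[CH:1]/[CH:7]=[CH:8]/C(F)(F)F` carries a trifluoromethyl group on that same atom. The partner `[CH2:9]=[CH:6]C(=O)OC` stays as it is in both. C8 is an atom of the new bond C8-C6, so the change sits directly on a reacting atom. The ester group stands on C6, the atom that meets C8, and C5 and C9 are plain methylene ends.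

Three questions come before any number. Does the change touch the barrier, and by how much? Does it show at C8-C6, the bond on the changed atom, or also at C5-C9, at the other end of the diene? And where does the step end?

Before any comparison, a word on the energies: what follows is electronic energy at ωB97M-V/def2-TZVP on geometries from B3LYP-D3(BJ)/def2-SVP in the gas phase wherever nothing else is named, with each barrier counted from the separated molecules. For these two dienes, going from the nitro member to the trifluoromethyl member raises the barrier in electronic energy above the separated molecules at ωB97M-V/def2-TZVP//B3LYP-D3(BJ)/def2-SVP in the gas phase by 2.1 kcal/mol, from 15.5 kcal/mol to 17.6 kcal/mol.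

A barrier is one number. What has to be known next is where the atoms stand at the transition state. How long are the two forming bonds with the nitro group on C8? C5-C9 at the transition state of the nitro member, 2.11 Å, is shorter than C8-C6, 2.44 Å. And with the trifluoromethyl group there? C8-C6 at the transition state of the trifluoromethyl member, 2.46 Å, is longer than C5-C9, 2.10 Å.

How do the two members stand side by side once bond order joins the distances? Bond order enters now, and by bond order is meant the Wiberg bond order in the IAO basis, at B3LYP-D3(BJ)/def2-SVP. Set next to each other, the two members are about the same in the C5-C9 distance, the C8-C6 distance, the mean share of their change in bond order that the two forming bonds have made and the synchronicity, all at the transition state. Where on the path does the saddle point stand? The transition state is early in both members.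

That leaves the end of the step, the closed rings `COC(=O)[C@@H]1CCC=C[C@H]1[N+](=O)[O-]` and `COC(=O)[C@@H]1CCC=C[C@H]1C(F)(F)F`. Between these rings and their starting molecules, the reaction energy in electronic energy between the separate, relaxed molecules of the two sides at ωB97M-V/def2-TZVP//B3LYP-D3(BJ)/def2-SVP in the gas phase for the nitro member, -48.5 kcal/mol, and that for the trifluoromethyl member, -47.8 kcal/mol, are about the same.

One check remains. Does the same ordering of the barriers appear with the method that produced the geometries? The barrier in electronic energy above the separated molecules at B3LYP-D3(BJ)/def2-SVP in the gas phase for the nitro member, 8.0 kcal/mol, is lower than that for the trifluoromethyl member, 9.7 kcal/mol. Each member's transition state is the exo one; the endo paths are not compared here.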